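The bonds to make in `C[c:7]1[n:5][n:10][cH:2][n:8][n:6]1.CC[C:3](C)=[CH2:9]>>CC[C@@:3]1(C)[C@@H:2]2[N:10]=[N:5][C@@:7](C)([N:6]=[N:8]2)[CH2:9]1` are C7-C9 and C2-C3. As drawn, from left to right, this step is a Diels-Alder reaction of an azine with an alkene.

What are the two molecules on the left? The tetrazine `C[c:7]1[n:5][n:10][cH:2][n:8][n:6]1` is a six-membered ring of C7, N5, N10, C2, N8 and N6, in which C7 and C2 are linked through N5-N10 on one side and through N6-N8 on the other. The alkene `[CH2:9]=[C:3](C)CC` carries its double bond between C9 and C3.

What sits at the reacting atoms? C7 bears a methyl group and C2 a hydrogen. C3 bears a methyl and an ethyl group, and C9 is a methylene end with two hydrogens.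

What stands on the right? The product `CC[C@:3]1(C)[CH2:9][C@:7]2(C)[N:6]=[N:8][C@H:2]1[N:10]=[N:5]2` is a single molecule, with nothing split off. C7 and C2 are its bridgeheads, and three bridges of two atoms each link them.

Which bonds are gone, and which change? Between no pair of atoms does the drawing lose a bond outright. C9-C3 drops to a single bond. N5-N10 and N6-N8 rise to double bonds. C7-N6, C7-N5, N8-C2 and N10-C2 drop to single bonds.

All energies are electronic energies in the gas phase; the geometries come from B3LYP-D3(BJ)/def2-SVP and stay the same at both levels; by reaction energy is meant the difference between the separate, relaxed molecules of the two sides. For this step the calculation gives a reaction energy of -20.9 kcal/mol at B3LYP-D3(BJ)/def2-SVP and of -15.3 kcal/mol at B3LYP-D3(BJ)/def2-TZVP; the shift is +5.6 kcal/mol. In this class, with 586 steps counted, shifts run from +5.1 kcal/mol to +7.5 kcal/mol in eight cases of ten, with a median of +6.0 kcal/mol; this step is among those counted and lies inside that span. Given a further step of the class, the estimate of the reaction energy at B3LYP-D3(BJ)/def2-TZVP is the value at B3LYP-D3(BJ)/def2-SVP plus 6.0 kcal/mol, allowing 1.5 kcal/mol, that span's farthest reach from its median; the margin is on the shift between the two levels alone, not on how accurate either level is. On this step: -20.9 kcal/mol plus 6.0 kcal/mol gives -14.9 kcal/mol; the calculation at B3LYP-D3(BJ)/def2-TZVP has -15.3 kcal/mol, 0.4 kcal/mol away, inside the margin. For steps of this kind the more reliable ωB97M-V/def2-TZVP puts the reaction energy about 10 kcal/mol lower than B3LYP-D3(BJ)/def2-TZVP does, which would make it about -25 kcal/mol for this step.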